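Which groups sit on the reacting atoms of `C=CC[N:7]=[N+:8]=[N-:9].CN(C)[C:1]#[C:5]C>>C=CC[n:7]1[n:8][n:9][c:1](N(C)C)[c:5]1C`? In the azide, an allyl group stands on N7, N8 lies in the middle of the chain, and N9 is the bare end. In the alkyne, a dimethylamino group stands on C1 and a methyl group on C5.

What does the step do with these atoms? As drawn, from left to right, this step is a 1,3-dipolar cycloaddition of an azide to an alkyne. Two bonds form, N7-C5 and N9-C1. The atoms N7, N8, N9, C1 and C5 make up the new ring of the product.

What barrier would one expect from these groups? The forecaster reasoned that the dimethylamino group would push electron density into the triple bond. That push should bring the barrier down against an alkyne without such a group. The forecaster argued that C1 would close its bond with N9 late, so the lowering should stay modest. The methyl group on C5 would also press against the allyl group on N7.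

What would one expect of the energy of the whole step? The forecaster reasoned that trading an alkyne and an azide for the new ring would release a great deal of energy. It expected the dimethylamino group to add slightly to that gain by conjugating with the ring.

How high is the climb? Here the level is ωB97M-V/def2-TZVP//B3LYP-D3(BJ)/def2-SVP in the gas phase, energies are told in electronic energy and a barrier is measured from the complex of the two partners, save where something else is named. The calculation finds a 27.7 kcal/mol barrier at ωB97M-V/def2-TZVP//B3LYP-D3(BJ)/def2-SVP in the gas phase, in electronic energy, above the complex of the two partners. The blind forecast of 19.0 kcal/mol for the barrier in electronic energy above the complex of the two partners at ωB97M-V/def2-TZVP//B3LYP-D3(BJ)/def2-SVP in the gas phase turned out 8.7 kcal/mol too low.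

How does this saddle point look at other levels? Keeping the structures of the saddle point and of the minima on both sides as B3LYP-D3(BJ)/def2-SVP gave them, the barrier in electronic energy above the complex of the two partners in the gas phase is 23.4 kcal/mol at B3LYP-D3(BJ)/def2-SVP, 25.2 kcal/mol at PBE0-D3(BJ)/def2-TZVP, 27.6 kcal/mol at ωB97X-D/6-311+G(d,p), 29.7 kcal/mol at ωB97X-D/def2-TZVP and 27.7 kcal/mol at ωB97M-V/def2-TZVP.

Each of these numbers can be set against the one from the level that made the geometries. In the first comparison, from B3LYP-D3(BJ)/def2-SVP to PBE0-D3(BJ)/def2-TZVP//B3LYP-D3(BJ)/def2-SVP the barrier, counted from the complex of the two partners, rises by 1.8 kcal/mol; both barriers are in electronic energy in the gas phase. The second has the same starting point: from B3LYP-D3(BJ)/def2-SVP to ωB97X-D/6-311+G(d,p)//B3LYP-D3(BJ)/def2-SVP the barrier, counted from the complex of the two partners, rises by 4.2 kcal/mol; both barriers are in electronic energy in the gas phase. A third comparison completes the set: from B3LYP-D3(BJ)/def2-SVP to ωB97X-D/def2-TZVP//B3LYP-D3(BJ)/def2-SVP the barrier, counted from the complex of the two partners, rises by 6.3 kcal/mol; both barriers are in electronic energy in the gas phase.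

Where does the step lead? The ring closure comes with a reaction energy of -69.4 kcal/mol at B3LYP-D3(BJ)/def2-SVP in the gas phase, in electronic energy, between the minima at the two ends of the path. The same closure comes with a reaction energy of -72.9 kcal/mol at ωB97M-V/def2-TZVP//B3LYP-D3(BJ)/def2-SVP in the gas phase, in electronic energy, between the minima at the two ends of the path. The blind forecast of -66.0 kcal/mol for the reaction energy in electronic energy between the minima at the two ends of the path at ωB97M-V/def2-TZVP//B3LYP-D3(BJ)/def2-SVP in the gas phase turned out 6.9 kcal/mol too high.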